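`C/[CH:3]=[CH:5]/[CH:9]=[CH2:7].C[C:4]1=[CH:1]CCC1=O`

Six atoms, C3, C5, C9, C7, C4 and C1, make up the ring in which the bonds change at the saddle point of this step: `C/[CH:3]=[CH:5]/[CH:9]=[CH2:7].C[C:4]1=[CH:1]CCC1=O>>C[C@H:3]1[CH:5]=[CH:9][CH2:7][C@:4]2(C)C(=O)CC[C@H:1]12`. As drawn, from left to right, this step is a Diels-Alder reaction.

What do the structures themselves require? Two new bonds, C7-C4 and C3-C1, join the two molecules. C9-C5 rises to a double bond, and C5-C3, C7-C9 and C4-C1 each drop to a single bond. The drawing leaves three things open: how high the barrier stands, how much energy the step releases, and how far each answer depends on the level of theory.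

Before any number is accepted, one thing has to be known: where the structures come from. The saddle point and the minima on both sides were optimised at B3LYP-D3(BJ)/def2-SVP, and every other level in this account is a single point on those structures. Here the level is B3LYP-D3(BJ)/def2-SVP in the gas phase, energies are told in electronic energy and a barrier is measured from the separated molecules, save where something else is named.

How high is the barrier on the geometry's own level? The calculation arrives at a barrier that comes to 16.6 kcal/mol above the separated molecules, in electronic energy at B3LYP-D3(BJ)/def2-SVP in the gas phase. And what does the whole step amount to? It comes out with a reaction energy of -33.7 kcal/mol between the separate, relaxed molecules of the two sides, in electronic energy at B3LYP-D3(BJ)/def2-SVP in the gas phase.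

Does another level return that barrier unchanged? The single point at M06-2X/6-31G(d) yields a barrier that comes to 18.5 kcal/mol above the separated molecules, in electronic energy at M06-2X/6-31G(d)//B3LYP-D3(BJ)/def2-SVP in the gas phase. The same level assigns the step a reaction energy of -40.0 kcal/mol between the separate, relaxed molecules of the two sides, in electronic energy at M06-2X/6-31G(d)//B3LYP-D3(BJ)/def2-SVP in the gas phase. What is the difference in the barrier? In electronic energy in the gas phase, the change from B3LYP-D3(BJ)/def2-SVP to M06-2X/6-31G(d)//B3LYP-D3(BJ)/def2-SVP raises the barrier, counted from the separated molecules, by 1.9 kcal/mol.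

The same questions go next to ωB97X-D/6-311+G(d,p), on those same structures. Its single point yields a barrier that comes to 21.8 kcal/mol above the separated molecules, in electronic energy at ωB97X-D/6-311+G(d,p)//B3LYP-D3(BJ)/def2-SVP in the gas phase. For the step as a whole, this single point assigns a reaction energy of -37.5 kcal/mol between the separate, relaxed molecules of the two sides, in electronic energy at ωB97X-D/6-311+G(d,p)//B3LYP-D3(BJ)/def2-SVP in the gas phase. And the difference in the barrier this time? In electronic energy in the gas phase, the change from B3LYP-D3(BJ)/def2-SVP to ωB97X-D/6-311+G(d,p)//B3LYP-D3(BJ)/def2-SVP raises the barrier, counted from the separated molecules, by 5.2 kcal/mol.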